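Look at the two molecules as drawn before you think of any energy. The diene `FC(F)(F)[C:1]([CH:7]=[CH2:5])=[CH2:6]` carries a trifluoromethyl group on C1, one of its two inner carbons; the other inner carbon, C7, bears only hydrogen, and the two ends, C5 and C6, are methylene groups. The partner `CN1C(=O)[CH:8]=[CH:3]C1=O` is a five-membered imide ring with a methyl group on nitrogen, and each of its alkene carbons, C8 and C3, sits next to a carbonyl group.

What has to happen to reach `CN1C(=O)[C@@H:8]2[CH2:5][CH:7]=[C:1](C(F)(F)F)[CH2:6][C@@H:3]2C1=O`? Two bonds form: C5-C8 closes, and C6-C3 closes. C5-C7 drops to a single bond, C1-C6 drops to a single bond, C8-C3 drops to a single bond, and C7-C1 rises to a double bond. At the saddle point the reacting atoms form a ring of six atoms, and its shape is endo. The saddle point and the minima on both sides were optimised at B3LYP-D3(BJ)/def2-SVP; every other level enters as a single point on those structures.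

Now the questions. How high is the barrier at the level of the geometries? What do the other levels give for it, and by how much does each differ from the geometry's own level?

You need the convention before any energy: barriers are counted from the separated molecules; unless something else is named they are given in electronic energy, in the gas phase, at B3LYP-D3(BJ)/def2-SVP. At the level of the geometries itself you find a barrier of 3.5 kcal/mol in electronic energy above the separated molecules at B3LYP-D3(BJ)/def2-SVP in the gas phase. Next on your list comes a barrier of 11.0 kcal/mol in electronic energy above the separated molecules at M06-2X/def2-TZVP//B3LYP-D3(BJ)/def2-SVP in the gas phase. Then you have a barrier of 11.0 kcal/mol in electronic energy above the separated molecules at ωB97M-V/def2-TZVP//B3LYP-D3(BJ)/def2-SVP in the gas phase. What of the remaining pair of levels? One of them yields a barrier of 7.9 kcal/mol in electronic energy above the separated molecules at ωB97X-D/def2-SVP//B3LYP-D3(BJ)/def2-SVP in the gas phase. The other yields a barrier of 12.6 kcal/mol in electronic energy above the separated molecules at ωB97X-D/def2-TZVP//B3LYP-D3(BJ)/def2-SVP in the gas phase.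

And the reaction energy? The calculation gives a reaction energy in electronic energy between the separate, relaxed molecules of the two sides at B3LYP-D3(BJ)/def2-SVP in the gas phase that comes to -53.8 kcal/mol. Beside it stands a reaction energy in electronic energy between the separate, relaxed molecules of the two sides at M06-2X/def2-TZVP//B3LYP-D3(BJ)/def2-SVP in the gas phase that comes to -51.0 kcal/mol. There is also a reaction energy in electronic energy between the separate, relaxed molecules of the two sides at ωB97M-V/def2-TZVP//B3LYP-D3(BJ)/def2-SVP in the gas phase that comes to -53.9 kcal/mol. The two last entries are a reaction energy in electronic energy between the separate, relaxed molecules of the two sides at ωB97X-D/def2-SVP//B3LYP-D3(BJ)/def2-SVP in the gas phase that comes to -62.2 kcal/mol and a reaction energy in electronic energy between the separate, relaxed molecules of the two sides at ωB97X-D/def2-TZVP//B3LYP-D3(BJ)/def2-SVP in the gas phase that comes to -53.9 kcal/mol.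

Now the shifts of the barrier, in the same order of levels. Set against B3LYP-D3(BJ)/def2-SVP, M06-2X/def2-TZVP//B3LYP-D3(BJ)/def2-SVP raises the barrier, counted from the separated molecules, by 7.6 kcal/mol, both in electronic energy in the gas phase. Set against B3LYP-D3(BJ)/def2-SVP, ωB97M-V/def2-TZVP//B3LYP-D3(BJ)/def2-SVP raises the barrier, counted from the separated molecules, by 7.5 kcal/mol, both in electronic energy in the gas phase. Set against B3LYP-D3(BJ)/def2-SVP, ωB97X-D/def2-SVP//B3LYP-D3(BJ)/def2-SVP raises the barrier, counted from the separated molecules, by 4.5 kcal/mol, both in electronic energy in the gas phase. Set against B3LYP-D3(BJ)/def2-SVP, ωB97X-D/def2-TZVP//B3LYP-D3(BJ)/def2-SVP raises the barrier, counted from the separated molecules, by 9.1 kcal/mol, both in electronic energy in the gas phase.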